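Start with what sits where. The ketene `O=[C:6]=[CH:5]C(F)(F)F` has the trifluoromethyl group and one hydrogen on C5, and C6 is its central carbon, carrying the carbonyl oxygen. The three fluorines stay on their own carbon throughout. The aldehyde `CC(C)(C)OC[CH:2]=[O:1]` has one hydrogen and the tert-butoxymethyl group on C2, with O1 double-bonded to C2. The ether oxygen and the tert-butyl group stand outside the bonds that change.

Now the bonds. C5-C2 forms and C6-O1 forms, joining the two molecules at both ends. C5-C6 drops to a single bond, and C2-O1 drops to a single bond. The product is a lactone with a four-membered ring. Going round that ring, O1 ends up bonded to C2 and C6, and C5 ends up bonded to C2 and C6. The tert-butoxymethyl group and the trifluoromethyl group therefore sit on neighbouring ring carbons, C2 and C5.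

That is where the fork lies. The bonds that change are identical on both paths, and the paths go by the names of their products. One leads to the trans lactone `CC(C)(C)OC[C@H]1OC(=O)[C@@H]1C(F)(F)F`, written out as `O=[C:6]=[CH:5]C(F)(F)F.CC(C)(C)OC[CH:2]=[O:1]>>CC(C)(C)OC[C@@H:2]1[C@@H:5](C(F)(F)F)[C:6](=O)[O:1]1`. The other leads to the cis lactone `CC(C)(C)OC[C@H]1OC(=O)[C@H]1C(F)(F)F`, written out as `O=[C:6]=[CH:5]C(F)(F)F.CC(C)(C)OC[CH:2]=[O:1]>>CC(C)(C)OC[C@@H:2]1[C@H:5](C(F)(F)F)[C:6](=O)[O:1]1`. Comparing the two drawings, C2 has one configuration in both and C5 is inverted.

The forecaster reasoned that the relative configuration would be fixed by how those two groups sit as the ring closes. It reasoned that the cis lactone path would bring both groups to one face of a tight, flat transition state. It thought that they would push against each other there. It argued that the trans lactone path would keep the tert-butoxymethyl group away from the ketene framework. The forecaster expected that the trans lactone path would have the lower barrier.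

What follows is electronic energy at ωB97M-V/def2-TZVP on geometries from B3LYP-D3(BJ)/def2-SVP in the gas phase wherever nothing else is named, with each barrier counted from the separated molecules. The blind forecast that the trans lactone path would have the lower barrier does not hold: the barrier in electronic energy above the separated molecules at ωB97M-V/def2-TZVP//B3LYP-D3(BJ)/def2-SVP in the gas phase on the trans lactone path, 23.1 kcal/mol, and that on the cis lactone path, 23.2 kcal/mol, are about the same. Setting the two paths side by side, the barrier in electronic energy above the separated molecules at ωB97M-V/def2-TZVP//B3LYP-D3(BJ)/def2-SVP in the gas phase of the cis lactone path and that of the trans lactone path lie 0.1 kcal/mol apart, which counts as about the same. The trans lactone path and the cis lactone path lie too close to name a winner.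

From here on the two paths stay side by side in these notes. What do the two transition states look like? The useful questions are how far each new bond has come and where the charge sits on the reacting atoms. Bond orders are Wiberg bond orders in the IAO basis and charges are IAO charges, at B3LYP-D3(BJ)/def2-SVP. The two paths are about the same in the share of its change in bond order that C5-C2 has made, the charge on C5 and the charge on C6, all at the transition state.

Next question: the bond from the aldehyde oxygen to the central ketene carbon. The share of its change in bond order that C6-O1 has made at the transition state of the trans lactone path, 56%, is larger than that at the transition state of the cis lactone path, 43%.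

Then the two ends of the old carbonyl group of the aldehyde. At the oxygen end, the charge on O1 at the transition state of the cis lactone path, -0.39 e, is more negative than that at the transition state of the trans lactone path, -0.32 e. At the carbon end, the charge on C2 at the transition state of the trans lactone path, 0.23 e, is more negative than that at the transition state of the cis lactone path, 0.27 e.

Now leave the saddle points and go on to the two lactones themselves. For the products relative to the starting molecules, the reaction energy in electronic energy between the separate, relaxed molecules of the two sides at ωB97M-V/def2-TZVP//B3LYP-D3(BJ)/def2-SVP in the gas phase on the trans lactone path, -36.1 kcal/mol, is lower than that on the cis lactone path, -33.1 kcal/mol.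

Last item: the two barriers again, from the method that supplied the geometries. The barrier in electronic energy above the separated molecules at B3LYP-D3(BJ)/def2-SVP in the gas phase on the trans lactone path, 19.0 kcal/mol, and that on the cis lactone path, 18.4 kcal/mol, are about the same.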